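The question is what bonds change, through what transition state and over what barrier, in the step `c1cc2[c:2]([C:7](=[O:3])[O-:4])[n:6][o:5][c:10]2cc1C1CCC1>>[O:3]=[C:7]=[O:4].c1cc([C:2]#[N:6])[c:10]([O-:5])cc1C1CCC1`.

Two bonds break and none forms: C7-C2, which holds the carboxylate carbon on the ring, and N6-O5, the ring bond between nitrogen and oxygen. As drawn, from left to right, this step is a Kemp decarboxylation, in which a 1,2-benzisoxazole-3-carboxylate loses carbon dioxide as the N-O bond breaks, drawn as one step. The reactant has a five-membered ring fused to a six-membered ring, and a cyclobutyl group sits on the six-membered ring. C2 carries the carboxylate group and is bonded to N6, while O5 is bonded to C10, a carbon of the six-membered ring. One ring carbon lies between C10 and the carbon that carries the cyclobutyl group. As drawn, the formal negative charge stands on O4. In the products, C7 with O3 and O4 is carbon dioxide, C2 and N6 make up the cyano group, and the formal negative charge stands on O5.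

Three questions are open. Do C7-C2 and N6-O5 break in a single stage? Which of them has come further at the saddle point? Where does the negative charge stand on the way?

Charges are IAO charges and bond orders are Wiberg bond orders in the IAO basis, at B3LYP-D3(BJ)/ma-def2-SVP (with p functions on hydrogen). The optimised reactant has C7-C2 measuring 1.53 Å at the reactant end of the path and N6-O5 measuring 1.41 Å. The saddle point has lengths of 1.81 Å for C7-C2 and 2.14 Å for N6-O5 at the transition state. The path runs in one stage, and the saddle point is central. In the calculation, the bond order of C7-C2 at the transition state, 0.50, is larger than that of N6-O5, 0.35. As for progress, C7-C2 has made 46% of its change in bond order at the transition state, and N6-O5 has made 68% of its change in bond order. At the transition state, N6-O5 is further along than C7-C2, and along the path N6-O5 changes before C7-C2. The two breaking bonds show a synchronicity of 0.81 at the transition state.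

The bonds that stay behind also belong to the answer. Around C7 the transition state has O4-C7 with a bond order of 1.66 at the transition state and O3-C7 with a bond order of 1.66. In the emerging cyano group it has C2-N6 with a bond order of 2.14.

Now the charge, taken at the two ends of the breaking ring bond. O5 carries -0.21 e on O5 at the reactant end of the path and then -0.53 e on O5 at the transition state. N6 carries -0.17 e on N6 at the reactant end of the path and then -0.22 e on N6 at the transition state.

How high is the step, and where does it end? Unless something else is named, an energy here is an electronic energy at ωB97M-V/def2-TZVP on geometries from B3LYP-D3(BJ)/ma-def2-SVP (with p functions on hydrogen) in a conductor-like polarizable continuum model of acetonitrile and a barrier is counted from the minimum at the reactant end of the path; the geometries were optimised in that medium too. The climb comes out as a 28.5 kcal/mol barrier above the minimum at the reactant end of the path, in electronic energy at ωB97M-V/def2-TZVP//B3LYP-D3(BJ)/ma-def2-SVP (with p functions on hydrogen) in a conductor-like polarizable continuum model of acetonitrile. The step ends with a reaction energy of -23.9 kcal/mol between the minima at the two ends of the path, in electronic energy at ωB97M-V/def2-TZVP//B3LYP-D3(BJ)/ma-def2-SVP (with p functions on hydrogen) in a conductor-like polarizable continuum model of acetonitrile.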